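Question: in the step `CC(C)C[C:2](=[O:8])[N:9](C)[SiH:7](C)C>>CC(C)C/[C:2]([O:8][SiH:7](C)C)=[N:9]\C`, which bonds have to be made and broken, what stands on each side, and where does the step lie within its class? The step drawn here, read from left to right, is a 1,3-shift of a silyl group from nitrogen to oxygen.

The bond to be made is Si7-O8, and the bond to be broken is Si7-N9. Si7 passes from N9 to O8 and takes its three other substituents with it: one hydrogen and two methyl groups. The reactant is an amide: C2 is a carbonyl carbon, double-bonded to O8 and single-bonded to N9, and N9 bears a methyl group beside the dimethylsilyl group. The remaining substituent on C2 is an isobutyl chain, attached through its methylene end. The product is a silyl imidate: O8 now stands between C2 and Si7, and N9 bears the methyl group as its one substituent apart from C2. C2-O8 drops to a single bond, and N9-C2 rises to a double bond. Reactant and product are neutral isomers, and neither carries a formal charge on any atom.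

All energies are electronic energies in the gas phase; the geometries come from B3LYP-D3(BJ)/def2-SVP and stay the same at both levels; reaction energies are differences between the reactant and the product, each at its lowest located minimum. This step's reaction energy is 2.3 kcal/mol at M06-2X/def2-TZVP and 3.2 kcal/mol at ωB97M-V/def2-TZVP: a shift of +0.9 kcal/mol. In this class, with 198 steps counted, the median shift is +0.9 kcal/mol and eight of ten fall between +0.5 kcal/mol and +1.4 kcal/mol; this step is among those counted and lies inside that span. As to a further step of the class, the class's rule gives that step's reaction energy at ωB97M-V/def2-TZVP as the one at M06-2X/def2-TZVP plus 0.9 kcal/mol; 0.5 kcal/mol is the margin, that span's farthest reach from its median; the margin is on the shift between the two levels alone, not on how accurate either level is. Worked on this step, 2.3 kcal/mol plus 0.9 kcal/mol makes 3.2 kcal/mol: the value at ωB97M-V/def2-TZVP, to the tenth.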